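Let us start with what sits on the ring of `C[C@H:1]1[CH:2]=[C:9](F)[CH2:8][S:7]1(=O)=O`. C1 carries a methyl group and is bonded to S7. C8, on the other side of S7, is a plain methylene carbon. Next to C8 stands C9, which carries the fluorine and a double bond to C2. S7 carries two oxygens, and the ring has five members.

The step drawn here, read from left to right, is a cheletropic loss of sulfur dioxide from a 3-sulfolene to a diene.

Two bonds break, C1-S7 and C8-S7. C1-C2 rises to a double bond, C9-C8 rises to a double bond, and C2-C9 drops to a single bond.

How high should the climb be? From these structures one would expect the methyl group to help C1 carry the partial positive or radical character that should build as the C1-S7 bond lengthens. The forecaster judged that the fluorine on C9 should hardly change the barrier. The barrier should then come out below that of the parent ring. For the reaction energy, the forecaster argued that ring opening and new conjugation should offset part of the price of two strong carbon-sulfur bonds. It expected the two products to end up above the reactant in electronic energy.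

Let us fix our terms: what follows is electronic energy at ωB97M-V/def2-TZVP on geometries from B3LYP-D3(BJ)/def2-SVP in the gas phase wherever nothing else is named, with each barrier counted from the reactant at its lowest located minimum.

The calculation gives the saddle point of this step a barrier in electronic energy above the reactant at its lowest located minimum at ωB97M-V/def2-TZVP//B3LYP-D3(BJ)/def2-SVP in the gas phase that comes to 36.2 kcal/mol. On the climb itself, the blind forecast of 31.0 kcal/mol for the barrier in electronic energy above the reactant at its lowest located minimum at ωB97M-V/def2-TZVP//B3LYP-D3(BJ)/def2-SVP in the gas phase lies 5.2 kcal/mol under the calculated value. For the two products we write down a reaction energy in electronic energy between the separate, relaxed molecules of the two sides at ωB97M-V/def2-TZVP//B3LYP-D3(BJ)/def2-SVP in the gas phase that comes to 15.7 kcal/mol. The blind forecast of 4.0 kcal/mol for the reaction energy in electronic energy between the separate, relaxed molecules of the two sides at ωB97M-V/def2-TZVP//B3LYP-D3(BJ)/def2-SVP in the gas phase lies 11.7 kcal/mol under the calculated value.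

So far we have one saddle point in one kind of energy. What stands beside that figure? Counting zero-point energy, we write a barrier in electronic energy with zero-point energy above the reactant at its lowest located minimum at ωB97M-V/def2-TZVP//B3LYP-D3(BJ)/def2-SVP in the gas phase that comes to 34.0 kcal/mol. The enthalpy line carries a barrier in enthalpy above the reactant at its lowest located minimum at ωB97M-V/def2-TZVP//B3LYP-D3(BJ)/def2-SVP in the gas phase that comes to 34.4 kcal/mol. The line for free energy carries a barrier in free energy (harmonic, 1 atm) above the reactant at its lowest located minimum at ωB97M-V/def2-TZVP//B3LYP-D3(BJ)/def2-SVP in the gas phase that comes to 33.3 kcal/mol. Treating the low modes after Grimme brings a barrier in free energy (low modes after Grimme, 1 atm) above the reactant at its lowest located minimum at ωB97M-V/def2-TZVP//B3LYP-D3(BJ)/def2-SVP in the gas phase that comes to 33.3 kcal/mol.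

The standard state of a free energy tells us at what concentration or pressure each species is taken to be present. With the molar standard state we have a barrier in free energy (harmonic, 1 M) above the reactant at its lowest located minimum at ωB97M-V/def2-TZVP//B3LYP-D3(BJ)/def2-SVP in the gas phase that comes to 33.3 kcal/mol, and with the low modes treated as well we have a barrier in free energy (low modes after Grimme, 1 M) above the reactant at its lowest located minimum at ωB97M-V/def2-TZVP//B3LYP-D3(BJ)/def2-SVP in the gas phase that comes to 33.3 kcal/mol.

The same walk can be taken at the level of the geometries themselves. There, going from electronic energy to electronic energy with zero-point energy at B3LYP-D3(BJ)/def2-SVP in the gas phase lowers the barrier, counted from the reactant at its lowest located minimum, by 2.3 kcal/mol. For enthalpy, going from electronic energy to enthalpy at B3LYP-D3(BJ)/def2-SVP in the gas phase lowers the barrier, counted from the reactant at its lowest located minimum, by 1.9 kcal/mol. For free energy, going from electronic energy to free energy (harmonic, 1 atm) at B3LYP-D3(BJ)/def2-SVP in the gas phase lowers the barrier, counted from the reactant at its lowest located minimum, by 2.9 kcal/mol.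

Now we hold the geometries still and change only the method. The barrier in electronic energy above the reactant at its lowest located minimum in the gas phase, always with the saddle point and the minima on both sides as optimised at B3LYP-D3(BJ)/def2-SVP, comes to 21.6 kcal/mol at B3LYP-D3(BJ)/def2-SVP, 26.8 kcal/mol at B3LYP-D3(BJ)/def2-TZVP, 32.2 kcal/mol at M06-2X/6-31G(d), 31.6 kcal/mol at ωB97X-D/6-311+G(d,p) and 36.2 kcal/mol at ωB97M-V/def2-TZVP. We take three of these one at a time, each measured from the level of the geometries. With the basis set as the thing we touch, set against B3LYP-D3(BJ)/def2-SVP, B3LYP-D3(BJ)/def2-TZVP//B3LYP-D3(BJ)/def2-SVP raises the barrier, counted from the reactant at its lowest located minimum, by 5.2 kcal/mol, both in electronic energy in the gas phase. Changing functional and basis set, set against B3LYP-D3(BJ)/def2-SVP, M06-2X/6-31G(d)//B3LYP-D3(BJ)/def2-SVP raises the barrier, counted from the reactant at its lowest located minimum, by 10.6 kcal/mol, both in electronic energy in the gas phase. And for the last of the three, set against B3LYP-D3(BJ)/def2-SVP, ωB97X-D/6-311+G(d,p)//B3LYP-D3(BJ)/def2-SVP raises the barrier, counted from the reactant at its lowest located minimum, by 9.9 kcal/mol, both in electronic energy in the gas phase.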